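`CCC/[C:6]([CH2:8]CC)=[O+:3]/[O-:4]>>CCC/[C:6](=[CH:8]/CC)[O:3][OH:4]`

`O=CC/[C:6]([CH2:8]C=O)=[O+:3]/[O-:4]>>O=CC/[C:6](=[CH:8]/C=O)[O:3][OH:4]`

Each of the two reactions drawn here, read from left to right, is a 1,4-shift of a hydrogen from the syn alkyl group of a carbonyl oxide to its end oxygen.

Both reactions share one reacting core: a carbonyl oxide whose carbon C6 is double-bonded to O3, which carries the formal positive charge, while the end oxygen O4 carries the formal negative charge. C6 also bears two carbon chains, and the methylene carbon C8 of one of them holds the migrating hydrogen H8. In both reactions the H8-O4 bond forms and the H8-C8 bond breaks; in the same step C8-C6 rises to a double bond and C6-O3 drops to a single bond. The one group changed sits directly on C8, the carbon that loses H8: the ethyl member has an ethyl group there, the formyl member a formyl group. The other chain on C6 takes no part in the reaction and ends in that same group in each member. Each product is a vinyl hydroperoxide, with O3 on C6 and the former H8 on O4.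

The zero of both barriers is the reactant at its lowest located minimum; the geometries come from B3LYP-D3(BJ)/def2-SVP for both levels; every barrier below is an electronic energy in the gas phase; a gap is called only where it is larger than 1.0 kcal/mol. The ethyl member's barrier stands at 18.4 kcal/mol and the formyl member's at 14.6 kcal/mol at B3LYP-D3(BJ)/def2-SVP: the two lie 3.8 kcal/mol apart, and the formyl member has the lower barrier. At ωB97M-V/def2-TZVP, the ethyl member has a barrier of 18.6 kcal/mol and the formyl member one of 16.1 kcal/mol; between the two lies a gap of 2.5 kcal/mol, the formyl member being the lower. The barriers move by +0.2 kcal/mol for the ethyl member and by +1.5 kcal/mol for the formyl member between B3LYP-D3(BJ)/def2-SVP and ωB97M-V/def2-TZVP; the gap, the formyl member's barrier less the ethyl member's, goes from -3.8 kcal/mol to -2.5 kcal/mol: a move of 1.3 kcal/mol. For the 82 pairs counted in this class, which 38 reactions make up, the same change of level moves a barrier by 0.4 kcal/mol in the median and a pair's gap by 0.7 kcal/mol, sizes without sign; eight of ten gaps move by 1.2 kcal/mol or less; among the 54 pairs with a called gap at B3LYP-D3(BJ)/def2-SVP the order is the same at ωB97M-V/def2-TZVP for 50, the other way round for none and too close to call for 4; this pair is among those counted. When a further pair of the class is taken up, take the gap at B3LYP-D3(BJ)/def2-SVP as the estimate of the gap at ωB97M-V/def2-TZVP, usually to within 1.2 kcal/mol; the barriers themselves move no further in this class: 0.4 kcal/mol in the median against 0.7 kcal/mol; what is counted is how the change of level carries through a pair, not the error of either level. Here the gap moves by 1.3 kcal/mol and so lies beyond the 1.2 kcal/mol that eight of ten keep; and the order stands: the lower barrier is the formyl member's at B3LYP-D3(BJ)/def2-SVP and at ωB97M-V/def2-TZVP.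

How often such an estimate holds was counted on some computed cases of the class; for further cases it may hold less often.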